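`CC(C)[N+:5](=[CH2:2])[C-:6](C#N)[C:9](C1CC1)=[O:7]`

Notes for later on this one, working only from the drawing at the start. One bond has to be made, C2-O7, and the drawing shows none broken outright. The step as drawn, with the labels I will use throughout: `CC(C)[N+:5](=[CH2:2])[C-:6](C#N)[C:9](C1CC1)=[O:7]>>CC(C)[N:5]1[CH2:2][O:7][C:9](C2CC2)=[C:6]1C#N`

As drawn, from left to right, this step is a ring closure of an acyl azomethine ylide to a 4-oxazoline.

Reading the left side atom by atom: N5 bears an isopropyl group and is double-bonded to the methylene carbon C2. N5 is also bonded to C6, which carries the cyano group and is bonded to C9. C9 holds the cyclopropyl ring and the double bond to O7. N5 carries the formal plus charge and C6 the formal minus. C2 and O7 are the two ends of the chain C2, N5, C6, C9, O7, so joining them closes a ring.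

The product `CC(C)[N:5]1[CH2:2][O:7][C:9](C2CC2)=[C:6]1C#N` holds a five-membered ring and is drawn with no formal charges. Its members run N5, C2, O7, C9, C6 and back to N5. The cyano group stays on C6, the cyclopropyl ring stays on C9, and N5 keeps its isopropyl group.

The drawing also asks for changes in bonds that already exist. N5-C2 drops to a single bond. C9-O7 drops to a single bond. C6-C9 rises to a double bond.

On to the path itself. What follows is electronic energy at B3LYP-D3(BJ)/def2-SVP in the gas phase, with each barrier counted from the minimum at the reactant end of the path, wherever nothing else is named. The bond orders are of Wiberg's kind, in the IAO basis. The path runs in one stage.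

The atoms to watch are C2 and O7. 2% of the way along the stretch of the path in which the bonds change, the electronic energy at B3LYP-D3(BJ)/def2-SVP in the gas phase lies 5.0 kcal/mol above the minimum at the reactant end of the path; C2-O7 measures 2.42 Å (bond order 0.14).

Next, the top of the climb. Where does the transition state lie on that stretch? 51% of the stretch of the path in which the bonds change lies before the transition state.

How far has the forming bond come there? Early or late is judged here by the bond order: the forming bond has come 37% of its way at the transition state (early under 40%, late over 60%), which makes it early; the place on the way, in per cent of the stretch, is a second measure.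

And at what point of the stretch has C2-O7 come midway in its change? C2-O7 is half changed at 62% of the stretch of the path in which the bonds change.

How high is the saddle point? The calculation gives a 7.3 kcal/mol barrier above the minimum at the reactant end of the path, in electronic energy at B3LYP-D3(BJ)/def2-SVP in the gas phase. Beside it stands a 5.1 kcal/mol barrier above the minimum at the reactant end of the path, in electronic energy at ωB97M-V/def2-TZVP//B3LYP-D3(BJ)/def2-SVP in the gas phase.

Back to C2 and O7 once more. 99% of the way along the stretch of the path in which the bonds change, the electronic energy at B3LYP-D3(BJ)/def2-SVP in the gas phase lies 1.4 kcal/mol below the minimum at the reactant end of the path; C2-O7 measures 1.51 Å (bond order 0.84). The calculation finds a reaction energy that comes to -3.3 kcal/mol between the minima at the two ends of the path, in electronic energy at B3LYP-D3(BJ)/def2-SVP in the gas phase.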